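`COC(OC)[C@@H]1C[C@H:5]2[N:6]=[N:4][C@:2]1(C)[N:3]=[N:1]2`

Note to self: two bonds have to break, C2-N3 and N1-C5, in `COC(OC)[C@@H]1C[C@H:5]2[N:6]=[N:4][C@:2]1(C)[N:3]=[N:1]2>>COC(OC)[C@@H]1C[CH:5]=[N:6][N:4]=[C:2]1C.[N:1]#[N:3]`. As drawn, from left to right, this step is a retro-Diels-Alder loss of dinitrogen from the bicyclic adduct of an azine and an alkene.

The left side is one bicyclic molecule with bridgehead carbons C2 and C5. Three two-atom bridges join them: N3 and N1, doubly bonded to each other; N4 and N6, doubly bonded as well; and a carbon bridge made of a ring methine and a ring methylene. Any two of these bridges close a six-membered ring. C2 carries a methyl group and is bonded to the ring methine, which bears the dimethoxymethyl group. C5 carries one hydrogen and is bonded to the ring methylene.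

The right side is two molecules. One is dinitrogen, made of N1 and N3: N3-N1 rises to a triple bond. The other is a single six-membered ring of two adjacent nitrogens and four carbons. In that ring, C2-N4 rises to a double bond, C5-N6 rises to a double bond, and N6-N4 drops to a single bond. No connection appears between atoms that were unconnected on the left. Every species is drawn neutral, with no formal charges. C2 and C5 are drawn as stereocentres on the left; on the right, the one stereocentre is the carbon bearing the dimethoxymethyl group.

The energies are electronic, in the gas phase; a reaction energy is the difference between the separate, relaxed molecules of the two sides; only the level of the energy changes: the geometries are those of B3LYP-D3(BJ)/def2-SVP. The reaction energy of this step is -33.1 kcal/mol at B3LYP-D3(BJ)/def2-SVP, -38.9 kcal/mol at B3LYP-D3(BJ)/def2-TZVP; that is a shift of -5.8 kcal/mol. Among the 538 steps counted for this class, the shift has its median at -5.9 kcal/mol; -6.4 kcal/mol to -5.3 kcal/mol holds eight of ten; among those counted, this step lies inside that span. On a further step of the class, take 5.9 kcal/mol off its reaction energy at B3LYP-D3(BJ)/def2-SVP to estimate the one at B3LYP-D3(BJ)/def2-TZVP, usually to within 0.6 kcal/mol, that span's farthest reach from its median; such a margin covers the move from one level to the other and says nothing of the error left at the second. Applied to this step, the rule turns -33.1 kcal/mol into -39.0 kcal/mol (less 5.9 kcal/mol), where B3LYP-D3(BJ)/def2-TZVP gives -38.9 kcal/mol, a gap of 0.1 kcal/mol, inside the margin.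

How often such an estimate holds was counted on some computed cases of the class; for further cases it may hold less often.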